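`[NH:10]1[CH2:5][C@@H:6]([N:2]([C:1](=[O:3])N2[C@H](NCCC2)c2cc(C(F)(F)F)cc(C(F)(F)F)c2)[CH2:7][CH2:8]1)[c:9]1ccc(cc1C)F`

Start with what flanks the ring. C6 carries an aryl ring through C9, with a methyl group ortho to that join and a fluorine para to it. Next door, N2 carries C1, the urea carbon, with O3 on it, and the other urea nitrogen belongs to another saturated ring that holds a phenyl group bearing trifluoromethyl groups. Opposite N2 sits N10, with only H10 on it. Here is the whole molecule: `[NH:10]1[CH2:5][C@@H:6]([N:2]([C:1](=[O:3])N2[C@H](NCCC2)c2cc(C(F)(F)F)cc(C(F)(F)F)c2)[CH2:7][CH2:8]1)[c:9]1ccc(cc1C)F` The moving part is the ring C6-C5-N10-C8-C7-N2, closed by the bond from N2 back to C6. No bond forms or breaks: this is a piperazine ring leaving its chair. C9 on C6 is equatorial, H10 on N10 is axial and C1 on N2 is equatorial in the starting chair. Both geometries and energies are those of a neural network potential named OrbMol v2.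

The forecaster, working from the drawing and the motion alone, began with N2: with the urea carbon on it, that nitrogen looked almost flat, and this seemed to remove some torsional stiffness compared with a saturated carbocycle. N10, with its small hydrogen and lone pair, looked soft as well, able to adjust at little cost. The key feature, in the forecaster's view, was the aryl group on C6, which in the starting chair lay almost in the plane of the urea and pressed against C1, while its ortho methyl kept it from rotating freely. That strain on the start, the forecaster reasoned, would be partly recovered in the twist-boat as the C9-C6-N2-C1 torsion opened. Any dispersion contact between the urea partner and the aryl ring in a folded twist-boat was counted as a minor extra in the gas phase. The forecaster therefore settled on a barrier somewhat below the carbocyclic value, with eclipsing around C5-N10 and C7-C8 offset by the softened N2, and an endpoint only modestly uphill.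

Now the calculation. The potential approximates ωB97M-V in def2-TZVPD. From the chair the ring goes over to a twist-boat. Gas-phase electronic energy is meant, counted from the first minimum. Leaving the chair, the ring climbs a barrier of 6.0 kcal/mol. The barrier is that of one initial conformer. The guess for the barrier, 8.5 kcal/mol, was 2.5 kcal/mol too high. The second minimum sits 2.6 kcal/mol above the first. The guess for the end minus the start, 3.5 kcal/mol, came out 0.9 kcal/mol too high. The end of this leg keeps a return barrier of 3.4 kcal/mol. Geometry next, ring first, then the atoms the forecast leaned on. The total pucker of the ring reads 0.53 Å in the transition structure, against 0.53 Å in the chair and 0.73 Å in the twist-boat. The angle sum at N10 goes from about 330° in the chair to 330° at the saddle point and to about 335° in the twist-boat. At the transition state the departure from flat about N2-C1 comes to about 10°. This is the first leg of a ring inversion; the way on to the other chair was not computed.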